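`C/C(CC#N)=[C:4]1/[CH2:8][C:1](=O)[O:7]1`

How high is the barrier for this lactone to lose carbon dioxide, and is there just one number for it?

Let us begin with the drawing. The reactant holds a four-membered lactone ring. C1 carries the carbonyl oxygen and is bonded to the ring oxygen O7 and to the methylene carbon C8. C4 is bonded to both C8 and O7, and it carries an exocyclic double bond to a carbon that bears a methyl group and a cyanomethyl group.

Here is the step as drawn: `C/C(CC#N)=[C:4]1/[CH2:8][C:1](=O)[O:7]1>>CC(CC#N)=[C:4]=[CH2:8].O=[C:1]=[O:7]`.

As drawn, from left to right, this step is a loss of carbon dioxide from a 4-alkylidene beta-lactone to an allene.

Reading the two sides, C8-C1 breaks and O7-C4 breaks, while C8-C4 rises to a double bond and C1-O7 rises to a double bond.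

From the structures one would expect a strongly uneven path, with O7-C4 stretching ahead of C8-C1. The forecaster reasoned that charge would separate, positive on C4 and negative on the departing oxygen. It reasoned, mistakenly, that the exocyclic double bond would spread the positive charge; a cation at C4 would be vinylic, with its empty orbital at right angles to that π bond. The methyl group should help slightly, and the cyano group should change the barrier only slightly. The forecaster judged that this supposed assistance and the loss of the ring should keep the barrier below that of a saturated lactone of the same ring size. For the reaction energy, the forecaster reasoned that losing the ring and forming carbon dioxide would push strongly downhill. It expected the allene to cost some stability, and the net change should be negative.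

Now to the height you asked about. For the numbers that follow, energies are given in electronic energy at ωB97M-V/def2-TZVP//B3LYP-D3(BJ)/def2-SVP in the gas phase, unless something else is named, and a barrier is counted from the reactant at its lowest located minimum. In the calculation, the step has a barrier in electronic energy above the reactant at its lowest located minimum at ωB97M-V/def2-TZVP//B3LYP-D3(BJ)/def2-SVP in the gas phase that comes to 52.9 kcal/mol.

The blind forecast of 33.0 kcal/mol for the barrier in electronic energy above the reactant at its lowest located minimum at ωB97M-V/def2-TZVP//B3LYP-D3(BJ)/def2-SVP in the gas phase was 19.9 kcal/mol too low.

Next comes the starting point of the count. It can also begin at the path's own end, and the calculation then has a barrier in electronic energy above the minimum at the reactant end of the path at ωB97M-V/def2-TZVP//B3LYP-D3(BJ)/def2-SVP in the gas phase that comes to 52.9 kcal/mol.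

Now keep the structures and change the method. With the saddle point and the minima on both sides kept as optimised at B3LYP-D3(BJ)/def2-SVP, the barrier in electronic energy above the reactant at its lowest located minimum in the gas phase comes to 49.0 kcal/mol at B3LYP-D3(BJ)/def2-SVP, 45.3 kcal/mol at B3LYP-D3(BJ)/def2-TZVP, 53.2 kcal/mol at M06-2X/6-311+G(d,p), 53.0 kcal/mol at ωB97X-D/def2-TZVP and 52.9 kcal/mol at ωB97M-V/def2-TZVP. Taking one method at a time, in electronic energy in the gas phase, the change from B3LYP-D3(BJ)/def2-SVP to B3LYP-D3(BJ)/def2-TZVP//B3LYP-D3(BJ)/def2-SVP lowers the barrier, counted from the reactant at its lowest located minimum, by 3.7 kcal/mol. Next, in electronic energy in the gas phase, the change from B3LYP-D3(BJ)/def2-SVP to M06-2X/6-311+G(d,p)//B3LYP-D3(BJ)/def2-SVP raises the barrier, counted from the reactant at its lowest located minimum, by 4.2 kcal/mol. Then, in electronic energy in the gas phase, the change from B3LYP-D3(BJ)/def2-SVP to ωB97X-D/def2-TZVP//B3LYP-D3(BJ)/def2-SVP raises the barrier, counted from the reactant at its lowest located minimum, by 4.0 kcal/mol.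

Continuum solvent comes last. Going from the gas phase to a conductor-like polarizable continuum model of acetonitrile at B3LYP-D3(BJ)/def2-SVP, in electronic energy, lowers the barrier, counted from the reactant at its lowest located minimum, by 3.5 kcal/mol, and going from the gas phase to the SMD (solvation model based on density) continuum model of acetonitrile at B3LYP-D3(BJ)/def2-SVP, in electronic energy, lowers the barrier, counted from the reactant at its lowest located minimum, by 3.0 kcal/mol. Next, going from the gas phase to a conductor-like polarizable continuum model of toluene at B3LYP-D3(BJ)/def2-SVP, in electronic energy, lowers the barrier, counted from the reactant at its lowest located minimum, by 1.8 kcal/mol, and going from the gas phase to the SMD (solvation model based on density) continuum model of toluene at B3LYP-D3(BJ)/def2-SVP, in electronic energy, lowers the barrier, counted from the reactant at its lowest located minimum, by 1.2 kcal/mol.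

That leaves the place where the step leads. The path closes with a reaction energy in electronic energy between the minima at the two ends of the path at ωB97M-V/def2-TZVP//B3LYP-D3(BJ)/def2-SVP in the gas phase that comes to 0.2 kcal/mol. The products show a reaction energy in electronic energy between the separate, relaxed molecules of the two sides at ωB97M-V/def2-TZVP//B3LYP-D3(BJ)/def2-SVP in the gas phase that comes to 1.8 kcal/mol. The path also shows a reaction energy in electronic energy between the minima at the two ends of the path at B3LYP-D3(BJ)/def2-SVP in the gas phase that comes to -1.6 kcal/mol.

The blind forecast of -13.0 kcal/mol for the reaction energy in electronic energy between the separate, relaxed molecules of the two sides at ωB97M-V/def2-TZVP//B3LYP-D3(BJ)/def2-SVP in the gas phase was 14.8 kcal/mol too low.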